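How high is the barrier of `COC(=O)CC[S:9]C.C/C=C/[CH2:1][Br:3]>>C/C=C/[CH2:1][S@@+:9](C)CCC(=O)OC.[Br-:3]`, how long are S9-C1 and C1-Br3 at its transition state, and where on the path does that transition state stand?

The forecaster thought that the sulfur would attack C1 from the side opposite the bromine. It reasoned that two neutral molecules would here give a cation and an anion. The forecaster argued that the surrounding medium would ease this separation of charge, and that the partly separated pair would still cost energy at the saddle point. The double bond next to C1 was expected to ease the passage through conjugation at that carbon. The methyl group at the far end of the alkene should add a small further easing. The forecaster judged the soft, polarizable sulfur to be well matched to the soft carbon-bromine electrophile. The ester group, two carbons removed from the sulfur, should pull on it only mildly. Bromide should leave readily. The forecaster concluded that the transition state would be central. It pictured the carbon-bromine bond as stretched at that point and the forming sulfur-carbon bond as still long.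

As drawn, from left to right, this step is a bimolecular alkylation of a sulfide by an alkyl halide to a sulfonium salt.

Partner A is `COC(=O)CC[S:9]C`, which bears S9, and partner B is `C/C=C/[CH2:1][Br:3]`, which bears C1 and Br3. As drawn, S9 bears a methyl group and a two-carbon chain that ends in the methyl ester. C1 is a methylene end that bears Br3 and stands next to the alkene. S9-C1 forms and C1-Br3 breaks in the same step, which gives `C/C=C/C[S@@+](C)CCC(=O)OC` and `[Br-]`.

How far apart are the reacting atoms at the saddle point? The optimised structure has an S9-C1 distance of 2.73 Å at the transition state, on the way to an S9-C1 distance of 1.86 Å at the product end of the path. The blind forecast of 2.30 Å for S9-C1 at the transition state came out 0.43 Å too short.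

What of the bond to the bromine? The path starts from a C1-Br3 distance of 2.03 Å at the reactant end of the path, and the saddle point has a C1-Br3 distance of 2.68 Å at the transition state. The forecast of 2.50 Å for C1-Br3 came out 0.18 Å too short.

Where, then, does the transition state stand? To answer in terms of bonding, bond orders are Wiberg bond orders in the IAO basis and charges are IAO charges. The calculation finds a bond order of 0.24 for S9-C1 at the transition state and a bond order of 0.33 for C1-Br3. S9-C1 has covered 26% of the way to its product bond order, and C1-Br3 has covered 64% of the way to its product bond order. On average the two forming and breaking bonds stand at 45% of their change in bond order. The blind forecast that the transition state would be central holds: the saddle point is central. Along the path S9-C1 lags behind C1-Br3, and the path runs in two stages through a single transition state, with no minimum between them.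

Where does the charge go? Br3 moves from -0.18 e on Br3 at the reactant end of the path to -0.71 e on Br3 at the transition state. S9 moves from 0.03 e on S9 at the reactant end of the path to 0.20 e on S9 at the transition state. Between the molecules, partner A has given up 0.22 e of charge at the transition state, and partner B has taken up 0.22 e of charge at the transition state.

The last question concerns energy, and here energies are given in electronic energy at B3LYP-D3(BJ)/ma-def2-SVP (with p functions on hydrogen) in a conductor-like polarizable continuum model of acetonitrile, unless something else is named, and a barrier is counted from the separated molecules; the geometries were optimised in that medium too. Which pairing of frontier orbitals lies closer? The gap from the HOMO of partner A to the LUMO of partner B at B3LYP-D3(BJ)/ma-def2-SVP (with p functions on hydrogen), 5.1 eV, is smaller than the gap from the HOMO of partner B to the LUMO of partner A at B3LYP-D3(BJ)/ma-def2-SVP (with p functions on hydrogen), 6.7 eV. The step as a whole comes to a -9.3 kcal/mol reaction energy in electronic energy between the separate, relaxed molecules of the two sides at B3LYP-D3(BJ)/ma-def2-SVP (with p functions on hydrogen) in a conductor-like polarizable continuum model of acetonitrile.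

What does the medium do to the climb? Going from the gas phase to a conductor-like polarizable continuum model of acetonitrile at B3LYP-D3(BJ)/ma-def2-SVP (with p functions on hydrogen), both on the geometries optimised in a conductor-like polarizable continuum model of acetonitrile, in electronic energy, lowers the barrier, counted from the separated molecules, by 10.6 kcal/mol.

How does the climb depend on the method? On the same structures, the calculation offers a barrier in electronic energy above the separated molecules at B3LYP-D3(BJ)/def2-TZVP//B3LYP-D3(BJ)/ma-def2-SVP (with p functions on hydrogen) in a conductor-like polarizable continuum model of acetonitrile that comes to 4.8 kcal/mol. A second functional brings a barrier in electronic energy above the separated molecules at PBE0-D3(BJ)/def2-TZVP//B3LYP-D3(BJ)/ma-def2-SVP (with p functions on hydrogen) in a conductor-like polarizable continuum model of acetonitrile that comes to 9.3 kcal/mol. A third brings a barrier in electronic energy above the separated molecules at ωB97X-D/def2-TZVP//B3LYP-D3(BJ)/ma-def2-SVP (with p functions on hydrogen) in a conductor-like polarizable continuum model of acetonitrile that comes to 12.2 kcal/mol.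

Finally, the climb can be split into distortion and interaction at the saddle point. The 0.2 kcal/mol of electronic energy to distort partner A, the 12.4 kcal/mol of electronic energy to distort partner B and the electronic interaction energy of -9.3 kcal/mol between them add up to the barrier of 3.3 kcal/mol in electronic energy above the separated molecules at B3LYP-D3(BJ)/ma-def2-SVP (with p functions on hydrogen) in a conductor-like polarizable continuum model of acetonitrile. The blind forecast of 17.0 kcal/mol for the barrier in electronic energy above the separated molecules at B3LYP-D3(BJ)/ma-def2-SVP (with p functions on hydrogen) in a conductor-like polarizable continuum model of acetonitrile came out 13.7 kcal/mol too high.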